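Structures first. In `CC(C)(C)[N+:4](=[CH2:7])[O-:8]` a tert-butyl group sits on N4, and N4 carries the formal plus charge. Also on N4 are O8, with the formal minus charge, and C7, a methylene end joined to N4 by a double bond. In `O=C[CH:6]=[CH2:5]` a formyl group sits on C6. Its neighbour C5 is a methylene end, and C5-C6 is drawn as a double bond. I write the whole step down: `CC(C)(C)[N+:4](=[CH2:7])[O-:8].O=C[CH:6]=[CH2:5]>>CC(C)(C)[N:4]1[CH2:7][CH2:5][C@@H:6](C=O)[O:8]1`.

As drawn, from left to right, this step is a 1,3-dipolar cycloaddition of a nitrone to an alkene.

Now I read the change off the labels. C7-C5 forms. O8-C6 forms. So C7 bonds to the methylene end C5, and O8 bonds to C6, the carbon that bears the formyl group. C7-N4 drops to a single bond. C5-C6 drops to a single bond. The product holds a ring of five atoms: N4, C7, C5, C6 and O8. N4 stands between C7 and O8 in that ring. The formyl group stays on C6 and the tert-butyl group stays on N4. The formal charges on N4 and O8 are gone in the product as drawn. The transition state in the calculation is exo, with the formyl group s-cis to the reacting C5-C6 double bond.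

I fix the conventions before I take any number. By bond order is meant the Wiberg bond order in the IAO basis. Energies are given in electronic energy at B3LYP-D3(BJ)/def2-SVP in the gas phase and a barrier is counted from the complex of the two partners, unless something else is named.

I commit to the path now and walk it from the reactant end. Where does the transition state lie? The transition state is reached at 39% of the stretch of the path in which the bonds change. Judged by how far the bond changes have come at the transition state, 37% on average (under 40% early, over 60% late), the transition state is early; the per cent of the stretch says where it lies on the way, which is another measure.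

How high is the climb to it? The climb comes out as a barrier that comes to 9.6 kcal/mol above the complex of the two partners, in electronic energy at B3LYP-D3(BJ)/def2-SVP in the gas phase. Beside it stands a barrier that comes to 13.9 kcal/mol above the complex of the two partners, in electronic energy at ωB97M-V/def2-TZVP//B3LYP-D3(BJ)/def2-SVP in the gas phase.

Which of the two new bonds has come further at that point? C7-C5 is further along than O8-C6 at the transition state.

Next I look at C7 and C5, then at O8 and C6. At 50% of the stretch of the path in which the bonds change, the electronic energy at B3LYP-D3(BJ)/def2-SVP in the gas phase is 7.3 kcal/mol above the complex of the two partners, with C7-C5 at 1.78 Å (bond order 0.72), O8-C6 at 2.33 Å (0.33).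

Do C7-C5 and O8-C6 change together, or one after the other? Along the path O8-C6 lags behind C7-C5. I note the mark for each bond. C7-C5 is half changed at 40% of the stretch of the path in which the bonds change, and O8-C6 is half changed at 68% of that stretch. The path runs in one stage.

I go back to C7-C5 and O8-C6 once more. At 99% of the stretch of the path in which the bonds change, the electronic energy at B3LYP-D3(BJ)/def2-SVP in the gas phase is 10.5 kcal/mol below the complex of the two partners, with C7-C5 at 1.55 Å (bond order 0.97), O8-C6 at 1.57 Å (0.86). From the point at 99% of that stretch the energy has 7.0 kcal/mol yet to fall to the minimum at the product end of the path. The calculation gives a -17.5 kcal/mol reaction energy between the minima at the two ends of the path, in electronic energy at B3LYP-D3(BJ)/def2-SVP in the gas phase.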